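Let us start at the whiteboard with what the forecaster has in front of it: the two structures, the bonds that change, the level, the medium and what is being asked. It has no number of the calculation, so every distance and every energy stays hidden from it. We draw the step as it stands: `N#Cc1cccc([N:3]=[N+:8]=[N-:5])c1.CC(=O)[C:2]#[CH:4]>>CC(=O)[c:2]1[n:3](-c2cccc(C#N)c2)[n:8][n:5][cH:4]1`. The step drawn here, read from left to right, is a 1,3-dipolar cycloaddition of an azide to an alkyne. Partner A is `N#Cc1cccc([N:3]=[N+:8]=[N-:5])c1`, which bears N3, N5 and N8, and partner B is `[CH:4]#[C:2]C(C)=O`, which bears C2 and C4.

Let us read the drawing slowly. N3 carries the aryl ring with its cyano group, N8 sits in the middle of the chain with a formal plus charge, and N5 is the end atom with a formal minus charge. On the other side, C2 carries the acetyl group and C4 carries a hydrogen. Two bonds form, N3-C2 and N5-C4. The product is drawn with a five-membered ring.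

From there the forecaster reasoned that the ring closure would be strongly exothermic. It argued that two weak pi bonds would be traded for two sigma bonds. Such a closure should place the transition state early on the path, with both forming bonds still long. The forecaster reasoned that the acetyl group would pull electron density out of the triple bond and leave C4 as the more electrophilic end. It mistook N5 for the more nucleophilic end of partner A, which in an azide is the substituted nitrogen, here N3. On that premise, N5-C4 should be the more advanced bond, and N3-C2 should stay the longer of the two. The acetyl group should also lower the barrier relative to an unactivated alkyne.

Now we turn to the optimised saddle point and take the bonds one at a time. What separates the aryl-bearing nitrogen from the acetyl-bearing carbon? The computed structure has an N3-C2 distance of 2.25 Å at the transition state. The forecast of 2.35 Å for N3-C2 proved 0.10 Å too long, which counts as a hit. And at the other end of partner A? Here we find an N5-C4 distance of 2.08 Å. Regarding this second contact, the forecast of 2.15 Å for N5-C4 proved 0.07 Å too long, which counts as a hit. For scale, we write beside them the finished ring, with an N3-C2 distance of 1.38 Å at the product end of the path and an N5-C4 distance of 1.35 Å.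

Distances alone leave us short of a measure of bond change, so we add one. Charges are IAO charges and bond orders are Wiberg bond orders in the IAO basis, at B3LYP-D3(BJ)/def2-SVP. The saddle point carries an N3-C2 bond order of 0.24 at the transition state and an N5-C4 bond order of 0.34. Inside the two partners we have an N8-N5 bond order of 2.10 and a C2-C4 bond order of 2.48. How far have the two new bonds come? In the calculation, N3-C2 stands at 20% of its change in bond order, and N5-C4 stands at 25% of its change in bond order. On average the two forming bonds stand at 22% of their change in bond order, and the pair comes with a synchronicity of 0.90 at the transition state. As for the place of the saddle point on the path, the blind forecast that the transition state would be early holds: the transition state is early.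

We are ready for energies, and we fix the terms on the board: the level is ωB97M-V/def2-TZVP//B3LYP-D3(BJ)/def2-SVP in the gas phase, the energies are given in enthalpy and a barrier is counted from the separated molecules, unless something else is named. What does it take to bend the two molecules into shape? For partner A we pay 17.7 kcal/mol of electronic energy to distort partner A into its transition-state shape at B3LYP-D3(BJ)/def2-SVP in the gas phase. For partner B the bill is 8.6 kcal/mol of electronic energy to distort partner B into its transition-state shape at B3LYP-D3(BJ)/def2-SVP in the gas phase. Set against these stands an electronic interaction energy of -15.9 kcal/mol between the two distorted partners at the transition state at B3LYP-D3(BJ)/def2-SVP in the gas phase.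

Let us also look at the frontier orbitals of the separate molecules. Partner A offers the HOMO of partner A at -7.0 eV at B3LYP-D3(BJ)/def2-SVP and the LUMO of partner A at -1.9 eV at B3LYP-D3(BJ)/def2-SVP. Partner B offers the HOMO of partner B at -7.4 eV at B3LYP-D3(BJ)/def2-SVP and the LUMO of partner B at -1.8 eV at B3LYP-D3(BJ)/def2-SVP. The gap from the HOMO of partner B to the LUMO of partner A at B3LYP-D3(BJ)/def2-SVP, 5.5 eV, is larger than the gap from the HOMO of partner A to the LUMO of partner B at B3LYP-D3(BJ)/def2-SVP, 5.2 eV.

Across the whole step the calculation gives a -69.2 kcal/mol reaction energy between the separate, relaxed molecules of the two sides, in enthalpy at ωB97M-V/def2-TZVP//B3LYP-D3(BJ)/def2-SVP in the gas phase. That leaves the climb itself, the last thing on our board. We write down a barrier of 10.3 kcal/mol above the separated molecules, in electronic energy at B3LYP-D3(BJ)/def2-SVP in the gas phase. Beneath it goes a barrier of 17.4 kcal/mol above the separated molecules, in enthalpy at ωB97M-V/def2-TZVP//B3LYP-D3(BJ)/def2-SVP in the gas phase. The blind forecast of 16.0 kcal/mol for the barrier in enthalpy above the separated molecules at ωB97M-V/def2-TZVP//B3LYP-D3(BJ)/def2-SVP in the gas phase proved 1.4 kcal/mol too low, which counts as a hit.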